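The bonds that have to be made and broken can be read off the labelled atoms of this reaction: `C[Si](C)(C)[C@:11]12[CH:1]=[CH:2][C@H:10]([O:4][C:8]1=O)[CH:3]=[C:7]2Br>>C[Si](C)(C)[c:11]1[cH:1][cH:2][cH:10][cH:3][c:7]1Br.O=[C:8]=[O:4]`. The step drawn here, read from left to right, is a retro-Diels-Alder loss of carbon dioxide from the bicyclic adduct of a 2-pyrone and an alkyne. C11-C8 and C10-O4 are the two bonds that break, and no new bond forms between atoms that were apart. The reactant is a bicycle with C11 and C10 as its bridgehead atoms. Three bridges of two atoms each join them: C1 and C2, linked by a double bond; C7 and C3, linked by a double bond; and C8 and O4, an ester link in which C8 also carries a carbonyl oxygen. C11 bears a trimethylsilyl group, C7 bears a bromine atom and C10 bears a hydrogen atom. Breaking C11-C8 and C10-O4 removes the ester bridge as carbon dioxide, in which O4-C8 rises to a double bond. The six carbons C11, C1, C2, C10, C3 and C7 make up the benzene ring of the other product, with the silyl group and the bromine atom on the neighbouring ring atoms C11 and C7. All barriers rest on electronic energies from B3LYP-D3(BJ)/def2-SVP; the zero of every barrier is the reactant at its lowest located minimum; no structure was relaxed in a solvent model: each such model acts on the gas-phase geometries as they are. In the gas phase this step's barrier is 14.1 kcal/mol; in a conductor-like polarizable continuum model of acetonitrile it is 13.4 kcal/mol: a change of -0.7 kcal/mol. Among the steps counted for the class, 367 in all, the shifts centre on a median of -1.0 kcal/mol, with eight of ten inside -1.8 kcal/mol to -0.2 kcal/mol; this step belongs to those counted and lies within that span. Turning to a further step of this class, its barrier in the gas phase less 1.0 kcal/mol stands for the one in the conductor-like model of acetonitrile, in most cases within 0.8 kcal/mol (so far does the span reach from its median); no error of a continuum model is in that margin, only the spread of the shift; more than half of the median shift is margin here (0.8 kcal/mol of 1.0 kcal/mol): the direction carries to a further step, the size much less so. This step's barrier by the rule is 14.1 kcal/mol less 1.0 kcal/mol, which is 13.1 kcal/mol, while the conductor-like model of acetonitrile gives 13.4 kcal/mol; the two lie 0.3 kcal/mol apart, inside the margin; with nothing taken off the gap would be 0.7 kcal/mol.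

How often such an estimate holds was counted on some computed cases of the class; for further cases it may hold less often.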